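In `[N-:8]=[N+:3]=[O:4].c1cc(C[C:1]#[CH:7])co1>>c1cc(C[c:1]2[o:4][n:3][n:8][cH:7]2)co1`, two bonds have to be made, O4-C1 and N8-C7. The step drawn here, read from left to right, is a 1,3-dipolar cycloaddition of nitrous oxide to an alkyne. On the left stand two separate molecules. Nitrous oxide is a chain of three atoms, N8, N3 and O4, drawn with a double bond from the central N3 to each end; N3 carries the formal positive charge and N8 the formal negative one. The alkyne is a terminal one: its triple bond joins C1 and C7, C7 carries a hydrogen, and C1 carries a methylene group that links it to a beta carbon of a furan ring. On the right stands one neutral molecule, an oxadiazole, whose ring runs C1, O4, N3, N8, C7 and back to C1. O4, the oxygen end of the dipole, bonds to the substituted carbon C1, and N8, the nitrogen end, bonds to C7, the carbon with the hydrogen. As drawn, the step breaks no bond: C1-C7, O4-N3 and N3-N8 all stand as bonds of the new ring, where the drawing gives them aromatic notation, and the triple bond and the two double bonds of the left side are gone. The formal charges on N3 and N8 are gone as well. The product holds two five-membered rings, furan and oxadiazole, linked through the methylene group. The level is B3LYP-D3(BJ)/def2-SVP in the gas phase, for geometries and harmonic frequencies too; throughout this class two molecules become one; both reaction energies are differences between the separate, relaxed molecules of the two sides, product side less reactant side. The correction of this step is +3.7 kcal/mol: its reaction energy is -47.3 kcal/mol in electronic energy and -43.6 kcal/mol with zero-point energy. The correction is a change in zero-point energy, the energy that every vibration keeps even at absolute zero: two molecules end as one, so free motion has turned into further vibrations, and the product side holds more zero-point energy. Over all 30,156 computed steps in which two molecules become one, whatever their class, none larger than 28 non-hydrogen atoms, +4.5 kcal/mol is the median correction, and from +3.4 kcal/mol to +5.6 kcal/mol lie four in five; for a step whose class is not counted, that gives the rule by the count of molecules: electronic reaction energy plus 4.5 kcal/mol, margin 1.1 kcal/mol. That margin comes from the classes counted, most of them cycloadditions, and holds less often outside them. In this class by itself 119 steps are counted: a median correction of +3.6 kcal/mol, with four in five from +3.3 kcal/mol to +3.8 kcal/mol; this step's own correction lies inside that range. The reaction energy with zero-point energy of a further step of this class is estimated as its electronic reaction energy plus 3.6 kcal/mol, the margin being 0.3 kcal/mol (how far that range reaches from its median: at least four in five of the counted steps stay within that margin); the margins told here describe the correction's spread, not the reaction energy's accuracy. For this step the count of molecules alone leads to -42.8 kcal/mol, the calculation to -43.6 kcal/mol: a gap of 0.8 kcal/mol, inside the count's margin of 1.1 kcal/mol. With the class known, -47.3 kcal/mol plus 3.6 kcal/mol comes to -43.7 kcal/mol, which leaves 0.1 kcal/mol to the computed -43.6 kcal/mol, inside the class's margin of 0.3 kcal/mol; the nearer estimate is the class's.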